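The question is how high the barrier of this step stands and how that number moves with level of theory and medium.

Take the structures as drawn, `CS(=O)(=O)[N:8]=[N+:1]=[N-:2].CC[C:3](C)=[CH2:9]>>CC[C@:3]1(C)[N:2]=[N:1][N:8](S(C)(=O)=O)[CH2:9]1`: N8 carries the methylsulfonyl group, N1 stands between N8 and N2, and N2 closes the nitrogen chain. On the other partner, C3 carries a methyl and an ethyl group, and C9 is a methylene end. Two bonds form, N8-C9 and N2-C3, and the drawn product holds a ring of five atoms: C3, C9, N8, N1 and N2. C9-C3 drops to a single bond, and N8-N1 drops to a single bond.

As drawn, from left to right, this step is a 1,3-dipolar cycloaddition of an azide to an alkene.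

The forecaster reasoned that the sulfonyl group on N8 made this azide strongly electron-poor. The forecaster argued that two alkyl groups on C3 made the alkene moderately electron-rich. It expected the alkene's filled orbital and the azide's empty one to control the step. The forecaster expected a barrier lower than for an unactivated alkyl azide. The forecaster reasoned that the barrier would still not be very low because the two alkene carbons had to rehybridize and the azide had to bend. The forecaster judged that trading two pi bonds for two sigma bonds would be clearly downhill. It expected the new five-membered ring and the loss of conjugation in the azide to temper that gain.

For the numbers that come next, here the level is ωB97M-V/def2-TZVP//B3LYP-D3(BJ)/def2-SVP in the gas phase, energies are told in electronic energy and a barrier is measured from the separated molecules, save where something else is named. The calculation gives a 20.6 kcal/mol barrier at ωB97M-V/def2-TZVP//B3LYP-D3(BJ)/def2-SVP in the gas phase, in electronic energy, above the separated molecules. The blind forecast of 20.0 kcal/mol for the barrier in electronic energy above the separated molecules at ωB97M-V/def2-TZVP//B3LYP-D3(BJ)/def2-SVP in the gas phase lies 0.6 kcal/mol under the calculated value and counts as a hit.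

The first thing to vary is the level of theory. Level after level on the same structures (the saddle point and the minima on both sides, from B3LYP-D3(BJ)/def2-SVP), the barrier in electronic energy above the separated molecules in the gas phase reads 13.5 kcal/mol at B3LYP-D3(BJ)/def2-SVP, 18.1 kcal/mol at B3LYP-D3(BJ)/def2-TZVP, 17.3 kcal/mol at M06-2X/6-31G(d), 19.1 kcal/mol at ωB97X-D/6-311+G(d,p) and 20.6 kcal/mol at ωB97M-V/def2-TZVP. Each of the other levels also has its own shift against the level of the geometry. Set against B3LYP-D3(BJ)/def2-SVP, B3LYP-D3(BJ)/def2-TZVP//B3LYP-D3(BJ)/def2-SVP raises the barrier, counted from the separated molecules, by 4.6 kcal/mol; both barriers are in electronic energy in the gas phase. Likewise, set against B3LYP-D3(BJ)/def2-SVP, M06-2X/6-31G(d)//B3LYP-D3(BJ)/def2-SVP raises the barrier, counted from the separated molecules, by 3.8 kcal/mol; both barriers are in electronic energy in the gas phase. In the same way, set against B3LYP-D3(BJ)/def2-SVP, ωB97X-D/6-311+G(d,p)//B3LYP-D3(BJ)/def2-SVP raises the barrier, counted from the separated molecules, by 5.6 kcal/mol; both barriers are in electronic energy in the gas phase.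

The medium is the other thing to vary, and acetonitrile comes in two continuum models. The barrier, counted from the separated molecules, rises by 1.5 kcal/mol on the way from the gas phase into a conductor-like polarizable continuum model of acetonitrile, at B3LYP-D3(BJ)/def2-SVP, in electronic energy. With the second model, the barrier, counted from the separated molecules, moves by 0.2 kcal/mol on the way from the gas phase into the SMD (solvation model based on density) continuum model of acetonitrile, at B3LYP-D3(BJ)/def2-SVP, in electronic energy: the two values count as about the same. Toluene also comes in two continuum models. The barrier, counted from the separated molecules, moves by 0.9 kcal/mol on the way from the gas phase into a conductor-like polarizable continuum model of toluene, at B3LYP-D3(BJ)/def2-SVP, in electronic energy: the two values count as about the same. With the second model, the barrier, counted from the separated molecules, moves by 0.3 kcal/mol on the way from the gas phase into the SMD (solvation model based on density) continuum model of toluene, at B3LYP-D3(BJ)/def2-SVP, in electronic energy: the two values count as about the same.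

What remains is where the step leads. The path ends with a reaction energy of -26.1 kcal/mol at ωB97M-V/def2-TZVP//B3LYP-D3(BJ)/def2-SVP in the gas phase, in electronic energy, between the minima at the two ends of the path. The geometry's own level gives a reaction energy of -20.7 kcal/mol at B3LYP-D3(BJ)/def2-SVP in the gas phase, in electronic energy, between the minima at the two ends of the path. The separate molecules give a reaction energy of -31.8 kcal/mol at ωB97M-V/def2-TZVP//B3LYP-D3(BJ)/def2-SVP in the gas phase, in electronic energy, between the separate, relaxed molecules of the two sides. The blind forecast of -26.0 kcal/mol for the reaction energy in electronic energy between the separate, relaxed molecules of the two sides at ωB97M-V/def2-TZVP//B3LYP-D3(BJ)/def2-SVP in the gas phase lies 5.8 kcal/mol over the calculated value.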